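`C[C:7]#[N+:8][N-:6]/[C:1](C)=[N:4]/C1CC1`

A methyl group sits on C7, a second methyl group sits on C1, and a cyclopropyl group sits on N4 in the reaction as drawn, `C[C:7]#[N+:8][N-:6]/[C:1](C)=[N:4]/C1CC1>>C[c:7]1[n:8][n:6][c:1](C)[n:4]1C1CC1`. The step drawn here, read from left to right, is a ring closure of an N-imidoyl nitrile imine to a 4H-1,2,4-triazole.

The left side is one open-chain molecule, and the atoms that matter run in a line from C7 through N8, N6 and C1 to N4. C7 is triple-bonded to N8. N8 carries a formal plus charge and N6 carries a formal minus charge, which makes this end of the chain the nitrile imine. C1 is double-bonded to N4, the imine nitrogen that bears the cyclopropyl group. The right side is also one molecule, a neutral one, and its five-membered ring is built from those same five atoms. The new bond is C7-N4, and it closes the ring by joining the two ends of that five-atom line. The drawing shows no bond breaking outright. Written with localised bonds, the ring has C7-N8 as a double bond, where the left side has a triple bond. C1-N4 drops to a single bond. N6-C1 rises to a double bond. The formal charges on N8 and N6 are gone on the right, and N4 stands in the ring between C7 and C1 with its cyclopropyl group.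

For both reaction energies the reactant side's energy is taken off the product side's: a difference between the reactant and the product, each at its lowest located minimum; the level is B3LYP-D3(BJ)/def2-SVP in the gas phase, for geometries and harmonic frequencies too; throughout this class one molecule becomes another. This step's reaction energy: -54.8 kcal/mol in electronic energy, -52.1 kcal/mol with zero-point energy; the correction is +2.7 kcal/mol. Every vibration keeps some energy even at absolute zero, its zero-point energy; as many molecules leave as entered, and what changes is how stiff the vibrations are. Whatever the class, over 14,077 computed steps in which one molecule becomes another, the largest with 26 non-hydrogen atoms, the median correction is 0.0 kcal/mol, four in five from -0.9 kcal/mol to +1.8 kcal/mol; for any such step of a class not counted here the electronic reaction energy stands as the estimate; margin 1.8 kcal/mol. Among 33 counted steps of this class the median correction is +2.3 kcal/mol; +2.1 kcal/mol to +2.9 kcal/mol holds four in five; the step told here stands inside that range. With the class known, add 2.3 kcal/mol to a further step's electronic reaction energy to get the one with zero-point energy, with a margin of 0.6 kcal/mol, that range's farthest reach from its median; the margins told here describe the correction's spread, not the reaction energy's accuracy. Here the rule by the count of molecules leaves -54.8 kcal/mol as it stands, and the calculation gives -52.1 kcal/mol: a gap of 2.7 kcal/mol, outside that rule's margin of 1.8 kcal/mol. The class's rule on this step: -54.8 kcal/mol plus 2.3 kcal/mol gives -52.5 kcal/mol, 0.4 kcal/mol from the computed -52.1 kcal/mol, inside the class's margin of 0.6 kcal/mol; of the two the class's rule lands nearer. B3LYP-D3(BJ)/def2-SVP puts this step's electronic reaction energy too high: on the same geometries ωB97M-V/def2-TZVP gives -62.4 kcal/mol.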